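I start with the drawing, as I do for any new reaction: `C/[N:7]=[N+:9](\C)[N-:3]C1CC1.C[C:2]#[C:5]Br>>C[N:7]1[N:9](C)[N:3](C2CC2)[C:5](Br)=[C:2]1C`. On the azimine, N7 carries a methyl group, the middle nitrogen N9 carries a second methyl group, and N3 carries a cyclopropyl ring. N9 bears the formal plus charge and N3 the formal minus charge. On the alkyne, C2 carries a methyl group and C5 carries the bromine.

As drawn, from left to right, this step is a 1,3-dipolar cycloaddition of an azimine to an alkyne.

Reading across the arrow, N7 is joined to C2 and N3 is joined to C5 on the right, so the methyl-bearing end of the azimine meets the methyl-bearing alkyne carbon, and the cyclopropyl-bearing end meets the bromine-bearing carbon. Two bonds form, N7-C2 and N3-C5, and nothing leaves: every atom of both molecules is still there on the right. The new ring has five atoms, three nitrogens in a row and two carbons. N7-N9 drops to a single bond. C2-C5 is drawn triple on the left and double on the right. The formal charges are gone in the drawing of the product, and each group stays on the atom that carried it.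

What the drawing leaves open is how high the path goes and where its saddle point lies. A word on the energies: unless something else is named, an energy here is an electronic energy at B3LYP-D3(BJ)/def2-SVP in the gas phase, and a barrier is counted from the complex of the two partners. Bond orders are Wiberg bond orders in the IAO basis and charges are IAO charges.

The atoms to watch are N7 and C2 on one side, N3 and C5 on the other. 24% into the stretch of the path in which the bonds change, the electronic energy at B3LYP-D3(BJ)/def2-SVP in the gas phase stands at 16.3 kcal/mol above the complex of the two partners; N7-C2 is 2.37 Å long (bond order 0.16), N3-C5 is 2.39 Å long (0.15).

Where does the transition state lie? The transition state comes at 41% of the stretch of the path in which the bonds change. How high is it? The calculation arrives at an 18.8 kcal/mol barrier in electronic energy above the complex of the two partners at B3LYP-D3(BJ)/def2-SVP in the gas phase. Alongside it stands a 21.8 kcal/mol barrier in electronic energy above the complex of the two partners at ωB97M-V/def2-TZVP//B3LYP-D3(BJ)/def2-SVP in the gas phase. How far have the bond changes come at the transition state? Judged by how far the bond changes have come at the transition state, 30% on average (under 40% early, over 60% late), the transition state is early; the per cent of the stretch says where it lies on the way, which is another measure. Along the path the bonds change in one stage.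

Now look again at N7 with C2 and N3 with C5. 97% into the stretch of the path in which the bonds change, the electronic energy at B3LYP-D3(BJ)/def2-SVP in the gas phase stands at 28.5 kcal/mol below the complex of the two partners; N7-C2 is 1.53 Å long (bond order 1.00), N3-C5 is 1.53 Å long (0.95).

Note that the point at 97% of that stretch is not the path's end: its energy stands 17.9 kcal/mol above the minimum at the product end of the path. The calculation gives a reaction energy in electronic energy between the minima at the two ends of the path at B3LYP-D3(BJ)/def2-SVP in the gas phase that comes to -46.4 kcal/mol.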